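I read a calculation like this the way I read a scheme: structures on the left, then what has to happen to them. At the reactant end of the path there are two molecules, and all their bonds stand as drawn. One is `C[N+:8](=[CH2:3])[N-:6]C(=O)C(F)(F)F`. Here N8 carries the formal positive charge, a methyl group and a double bond to the methylene carbon C3. Its neighbour N6 carries the formal negative charge and a carbonyl group that bears a trifluoromethyl group. The other molecule is `CO[C:2](C)=[CH2:1]`, where C2 holds a methoxy group and a methyl group and is double-bonded to the methylene carbon C1. The whole change as drawn is `C[N+:8](=[CH2:3])[N-:6]C(=O)C(F)(F)F.CO[C:2](C)=[CH2:1]>>CO[C@@:2]1(C)[N:6](C(=O)C(F)(F)F)[N:8](C)[CH2:3][CH2:1]1`.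

As drawn, from left to right, this step is a 1,3-dipolar cycloaddition of an azomethine imine to an alkene.

Reading the drawing, C3-C1 forms and N6-C2 forms. C3-N8 drops to a single bond, and C1-C2 drops to a single bond. The product, `CO[C@:2]1(C)[CH2:1][CH2:3][N:8](C)[N:6]1C(=O)C(F)(F)F`, is a five-membered ring with the two nitrogens side by side in it. C2 ends up with four different groups on it, and both formal charges are gone.

The numbers need a footing. The setting, unless another is named: electronic energy, B3LYP-D3(BJ)/def2-SVP, the gas phase, with a barrier measured from the complex of the two partners. Bond orders are Wiberg bond orders in the IAO basis and charges are IAO charges.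

Take the two pairs of atoms that have to meet, C3 with C1 and N6 with C2: the point at 2% of the stretch of the path in which the bonds change has an electronic energy at B3LYP-D3(BJ)/def2-SVP in the gas phase of 2.0 kcal/mol above the complex of the two partners, with 2.55 Å for C3-C1 (bond order 0.12), 2.92 Å for N6-C2 (0.03).

Where does the transition state lie? The transition state is reached at 23% of the stretch of the path in which the bonds change. The calculation finds it with the exo shape. Endo and exo go by the alkene's methyl group here, and not by its ether group.

How high is the climb to it? The optimised structures put it at a 5.1 kcal/mol barrier at B3LYP-D3(BJ)/def2-SVP in the gas phase, in electronic energy, above the complex of the two partners. Beside it stands a 9.0 kcal/mol barrier at ωB97M-V/def2-TZVP//B3LYP-D3(BJ)/def2-SVP in the gas phase, in electronic energy, above the complex of the two partners.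

Which of the two new bonds has come further at that point? At the transition state, N6-C2 is less advanced than C3-C1.

Do the two new bonds change together, or one after the other? Along the path C3-C1 changes before N6-C2. On the same scale, C3-C1 reaches half of its change at 25% of the stretch of the path in which the bonds change, and N6-C2 reaches half of its change at 70% of that stretch. Along the path the bonds change in one stage.

Back to the same pairs of atoms, C3 with C1 and N6 with C2: the point at 50% of the stretch of the path in which the bonds change has an electronic energy at B3LYP-D3(BJ)/def2-SVP in the gas phase of 2.3 kcal/mol below the complex of the two partners, with 1.60 Å for C3-C1 (bond order 0.88), 2.41 Å for N6-C2 (0.29).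

At 50% of that stretch the path is not yet at its end: the energy there lies 29.0 kcal/mol above the minimum at the product end of the path.

The whole step comes to a -31.3 kcal/mol reaction energy at B3LYP-D3(BJ)/def2-SVP in the gas phase, in electronic energy, between the minima at the two ends of the path.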